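`[H]/N=[CH:9]\[C:6](N)=[CH:2]/N`
`[H]/N=[CH:9]\[C:6](N)=[CH:2]/[NH2:5]`

C2-H9 has to form and C9-H9 has to break on path 2. On path 1, N5-C9 has to form, and C6-C9 and N5-C2 have to break. Both paths leave from one structure, and I write it with the labels of path 2: `[H]/N=[CH:9]\[C:6](N)=[CH:2]/N`. C6 stands in the middle and carries an amino group. C9 carries H9 and a doubly bonded nitrogen. C2 carries the other amino group.

I fix path 2 in full: `[H]/N=[CH:9]\[C:6](N)=[CH:2]/N>>N=[C:9]=[C:6](N)[CH2:2]N`. H9 moves from C9 to C2. On this path C6-C9 rises to a double bond and C6-C2 drops to a single bond. The skeleton stays whole.

Now path 1 in full: `[H]/N=[CH:9]\[C:6](N)=[CH:2]/[NH2:5]>>N[C:6]#[CH:2].[H]/N=[CH:9]\[NH2:5]`. Here N5 moves from C2 to C9. C6-C2 ends as a triple bond. The skeleton splits into two molecules, with C6 and C2 in one and C9 and N5 in the other.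

I need one yardstick for the changing bonds. By bond order is meant the Wiberg bond order in the IAO basis, at B3LYP-D3(BJ)/def2-SVP. Two questions stay open. How far has each changing bond come at its transition state? Which of the two paths has the smaller barrier?

I take path 2 to its transition state. The reacting atoms form a ring of four atoms there. Where does H9 stand between C2 and C9? The saddle point shows lengths of 1.53 Å for C2-H9 and 1.40 Å for C9-H9 at the transition state of path 2. How far have these two bonds come? C2-H9 has covered 43% of the way to its product bond order. C9-H9 has covered 50% of the way to its product bond order. I commit to those two figures and move on.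

Path 1 next. Its reacting atoms also form a ring of four atoms. Three bonds are on the move here. The optimised structure has lengths of 1.51 Å for N5-C9 and 1.75 Å for C6-C9 and 2.02 Å for N5-C2 at the transition state of path 1. And the progress of each? N5-C9 has covered 72% of the way to its product bond order. C6-C9 has covered 47% of the way to its product bond order. N5-C2 has covered 67% of the way to its product bond order.

Now the heights of the two saddle points. Unless something else is named, an energy here is an electronic energy at ωB97M-V/def2-TZVP on geometries from B3LYP-D3(BJ)/def2-SVP in the gas phase, and a barrier is counted from the minimum at the reactant end of the path. In the calculation, from path 1 to path 2 the barrier in electronic energy above the minimum at the reactant end of the path at ωB97M-V/def2-TZVP//B3LYP-D3(BJ)/def2-SVP in the gas phase goes down by 11.1 kcal/mol, from 89.2 kcal/mol to 78.1 kcal/mol. Path 2 is favoured over path 1, of the paths computed.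

With both barriers in hand, I turn to what sets the two transition states apart. Where on its own path does each one stand? The transition state of path 1 is late. The transition state of path 2 is central. Inside path 1, how do N5-C9 and N5-C2 stand against C6-C9? N5-C9 is further along than C6-C9 at the transition state of path 1. At the transition state of path 1, N5-C2 is further along than C6-C9. Inside path 2, which of the two bonds to H9 is the shorter one at this point? C9-H9 at the transition state of path 2, 1.40 Å, is shorter than C2-H9, 1.53 Å. And the two ends of each path? The reaction energy in electronic energy between the minima at the two ends of the path at ωB97M-V/def2-TZVP//B3LYP-D3(BJ)/def2-SVP in the gas phase on path 1, 28.0 kcal/mol, is higher than that on path 2, 14.6 kcal/mol.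

One last look at the heights. The calculation also holds an 88.1 kcal/mol barrier in electronic energy above the minimum at the reactant end of the path at B3LYP-D3(BJ)/def2-SVP in the gas phase on path 1. Beside it stands a 74.6 kcal/mol barrier in electronic energy above the minimum at the reactant end of the path at B3LYP-D3(BJ)/def2-SVP in the gas phase on path 2.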